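How high is the barrier of this palladium step? The answer begins with the drawing.

`[Pd+:6](<-[OH:3][B-:4]1(OCCO1)[c:1]1ccc(cc1)F)([c:2]1c(-n2cnc3nc(sc3c2=O)Nc2ccc(C)c(C)c2)c(ccc1)C)<-[P:5](C)(c1ccccc1)C>>[Pd:6]([c:1]1ccc(cc1)F)(<-[OH:3][B:4]1OCCO1)(<-[P:5](C)(C)c1ccccc1)[c:2]1cccc(c1-n1cnc2nc(sc2c1=O)Nc1ccc(C)c(C)c1)C`

The source of the energies and structures is OrbMol v2, a neural network potential. On the left, Pd6 holds an aryl ring through C2 and the hydroxy oxygen O3, and that oxygen is also bonded to B4. B4 carries a five-membered ring, built from two further oxygens and an ethylene bridge, together with a fluorophenyl ring attached through C1. The aryl ring on C2 bears a methyl group meta to C2. Ortho to both C2 and the methyl sits a ring nitrogen of a fused pyrimidinone and thiazole system, and this system carries a dimethylanilino group. Pd6 carries dimethylphenylphosphine through P5. The step is an aryl transfer from boron to palladium (a transmetalation). The fluorophenyl ring is the travelling group: C1 leaves B4 for Pd6. On the right, B4 is left with O3 and its five-membered ring, and O3 stays attached to the metal.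

The drawing leaves the geometry open. How far from Pd6 does C1 sit before the transfer begins? C1 already touches Pd6 at the start, though the drawing shows no bond between the two. Pd6-C1 passes from 2.38 Å in the starting form to 2.14 Å at the top of the barrier and to 2.05 Å in the final form. How much of the old bond survives at the top of the barrier? C1-B4 is 1.64 Å in the starting form and 2.03 Å at the top of the barrier. Does B4 flatten as the ring departs? The total of the angles between the oxygens at B4 is 328° in the starting form, 344° at the top of the barrier and 360° in the final form. At the top of the barrier B4-O3 stands at 1.46 Å; it is 1.53 Å in the starting form and 1.39 Å in the final form. The potential was fitted to ωB97M-V in def2-TZVPD. Which groups face each other across the metal? Around Pd6, C1 faces P5 and O3 faces C2 at the top of the barrier. The angle C2-Pd6-C1 reads 93° at the top of the barrier, against 108° in the starting form and 87° in the final form. Does the bond to the other aryl ring take part? In the starting form Pd6-C2 is 1.98 Å, at the top of the barrier 1.99 Å, in the final form 1.98 Å.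

Numbers mean gas-phase electronic energy, counted from the first minimum. The transfer requires a climb of 9.9 kcal/mol to the saddle point. The path began from one starting conformer. The end lies 6.4 kcal/mol below the start, which leaves a return barrier of 16.3 kcal/mol. The earlier and later steps of the cycle were not calculated.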